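Which bonds have to be made and broken in `C[Si](C)(C)O[C:2]([CH:1]=[CH2:8])=[CH2:6].[CH2:4]=[S:9]>>C[Si](C)(C)O[C:2]1=[CH:1][CH2:8][S:9][CH2:4][CH2:6]1`?

As drawn, from left to right, this step is a hetero-Diels-Alder reaction of a diene with a thiocarbonyl compound. Two bonds have to be made: C6-C4 and C8-S9. Each of them joins one molecule to the other. On the left stand `[CH2:8]=[CH:1][C:2](=[CH2:6])O[Si](C)(C)C`, a butadiene carrying a trimethylsilyloxy group, and `[CH2:4]=[S:9]`, thioformaldehyde. The four carbons of the diene run C8, C1, C2, C6, with its double bonds at C1-C8 and C6-C2. The thiocarbonyl double bond is C4-S9. Each of these three drops to a single bond, and C2-C1, drawn single in the diene, rises to a double bond. The oxygen substituent stands on C2, an inner carbon of the diene. C6 and C8, the two ends of the diene, are both unsubstituted methylene ends, and C4 is a methylene carbon as well. As drawn, C4 bonds to the end attached to the oxygen-bearing carbon, and S9 bonds to the end reached through C1. On the right stands `C[Si](C)(C)OC1=CCSCC1`, a single molecule: a six-membered ring of five carbons and one sulfur, with one double bond in the ring and the trimethylsilyloxy group on that double bond, which makes it a silyl enol ether.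

For both reaction energies the reactant side's energy is taken off the product side's: a difference between the separate, relaxed molecules of the two sides; throughout this class two molecules become one; energies, geometries and harmonic frequencies alike come from B3LYP-D3(BJ)/def2-SVP, gas phase; 298.15 K, every species an ideal gas at 1 atm; the entropy term means minus the temperature times the entropy of the product side less that of the reactant side, so lost entropy shows as a plus. This step's reaction energy is -46.4 kcal/mol in electronic energy and -28.6 kcal/mol in free energy: a correction of +17.8 kcal/mol. By itself the entropy term is +14.1 kcal/mol: of two molecules' translation and rotation only one molecule's is left in the product; zero-point energy and thermal enthalpy account for the other +3.7 kcal/mol of the correction. Across all classes, over 30,148 computed steps in which two molecules become one (none larger than 28 non-hydrogen atoms), +18.1 kcal/mol is the median correction, and from +16.0 kcal/mol to +19.8 kcal/mol lie four in five; for a step whose class is not counted, that gives the rule by the count of molecules: electronic reaction energy plus 18.1 kcal/mol, margin 2.1 kcal/mol. That margin comes from the classes counted, most of them cycloadditions, and does not hold for every class: many steps that join two molecules add only about 15 kcal/mol. Counting this class alone, 160 steps give a median correction of +17.9 kcal/mol, four in five between +16.9 kcal/mol and +18.9 kcal/mol; the step told here stands inside that range. The class's rule gives a further step's reaction energy in free energy as its electronic reaction energy plus 17.9 kcal/mol, and its margin is 1.0 kcal/mol (that range's widest reach from the median: at least four in five of the counted corrections are inside that margin); the two margins come from how far the corrections scatter; the error of the level itself is in neither. The rule by the count of molecules, worked on this step, gives -28.3 kcal/mol where the calculation has -28.6 kcal/mol: 0.3 kcal/mol apart, inside that rule's margin of 2.1 kcal/mol. With the class known, -46.4 kcal/mol plus 17.9 kcal/mol comes to -28.5 kcal/mol, which leaves 0.1 kcal/mol to the computed -28.6 kcal/mol, inside the class's margin of 1.0 kcal/mol; on this step the class's rule is the closer of the two.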